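`COC(=O)[N-:3][N+:4](C)=[CH2:2].COC(=O)OC[C:9]#[CH:5]>>COC(=O)OC[C:9]1=[CH:5][N:3](C(=O)OC)[N:4](C)[CH2:2]1`

`COC(=O)[N-:3][N+:4](C)=[CH2:2].c1coc(C[C:9]#[CH:5])n1>>COC(=O)[N:3]1[N:4](C)[CH2:2][C:9](Cc2ncco2)=[CH:5]1`

The two reactions shown share their class: either one, taken from left to right as drawn, is a 1,3-dipolar cycloaddition of an azomethine imine to an alkyne.

Same in both: the azomethine imine on the left-hand side. Its chain runs C2, N4, N3. C2 is a methylene end, double-bonded to N4; N4 carries a methyl group and the formal plus charge; N3 carries the formal minus charge and a methoxycarbonyl group. Beside it on that side stands a terminal alkyne, with C5 as the hydrogen-bearing end and C9 as the inner carbon.

The right-hand side of each reaction is one neutral ring compound. The ring has five atoms, two of them adjacent nitrogens. For both members, C2-C9 forms and N3-C5 forms, and these two new bonds close the ring. C2-N4 drops to a single bond and C9-C5 drops to a double bond, so no bond is gone outright.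

The changed group hangs off C9 through a methylene. In the methoxycarbonyloxy member, that methylene bears the oxygen of the methoxycarbonyloxy group. In the oxazol-2-yl member, it bears an oxazole ring, attached through the ring carbon between the ring oxygen and the ring nitrogen. On both sides of each reaction, the methylene stands between the group and C9, an atom whose bonds change; the group itself sits on no such atom.

One definition serves both members: right-hand side less left-hand side, taken between the separate, relaxed molecules of the two sides; lower means more negative or less positive, and a lower member is named only where the two differ by more than 1.0 kcal/mol; neither kind of energy has structures of its own: structures and harmonic frequencies are those of B3LYP-D3(BJ)/def2-SVP; the four reaction energies are computed at B3LYP-D3(BJ)/def2-SVP for the gas phase; free energy is meant at 298.15 K, with each molecule as an ideal gas at 1 atm; both reactions join two molecules into one; the entropy lost with the free motion of two molecules enters only the free energy, with a plus sign.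

For the reaction energy in electronic energy the calculation returns -72.5 kcal/mol for the methoxycarbonyloxy member and -70.3 kcal/mol for the oxazol-2-yl member: a difference of 2.2 kcal/mol, and the methoxycarbonyloxy member lies lower.

Taken in free energy, the reaction energy is -54.4 kcal/mol in the methoxycarbonyloxy member's case and -53.1 kcal/mol in the oxazol-2-yl member's; the difference comes to 1.3 kcal/mol, and the lower value belongs to the methoxycarbonyloxy member.

The difference, the oxazol-2-yl member's reaction energy less the methoxycarbonyloxy member's, is what a formal exchange would cost or give: the oxazol-2-yl member's reaction forwards together with the methoxycarbonyloxy member's backwards.

On going from electronic energy to free energy the reaction energy of the methoxycarbonyloxy member shifts by +18.1 kcal/mol, the one of the oxazol-2-yl member by +17.2 kcal/mol; the difference was +2.2 kcal/mol and becomes +1.3 kcal/mol: a change of 0.9 kcal/mol.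

From 257 reactions of this class 263 pairs were formed and counted: signs aside, the median is 18.0 kcal/mol for a reaction energy's shift and 0.5 kcal/mol for a difference's change, and 1.0 kcal/mol bounds the change in eight pairs out of ten; ranking is possible in electronic energy for 197 pairs: in free energy the ranking comes out the same in 194, opposite in none, too close to call in 3; this pair is one of the pairs counted for the class.

For one more pair from the class, the difference in electronic energy is kept as the estimate in free energy, with 1.0 kcal/mol either way covering eight cases out of ten; in 194 of the 197 ranked pairs the lower member stays the same; for a single reaction energy the median shift is 18.0 kcal/mol: at least twice a difference's 0.5 kcal/mol; the accuracy of the harmonic treatment is not what these counts test.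

Carried over unchanged, this pair's difference would be off by 0.9 kcal/mol, within the 1.0 kcal/mol allowed; and the methoxycarbonyloxy member keeps the lower reaction energy from electronic energy to free energy.

How often such an estimate holds was counted on some computed cases of the class; for further cases it may hold less often.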